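`C[C:6]1=[CH:8][C@@H:3](c2ccncc2)[O:4]1>>C[C:6](/[CH:8]=[CH:3]/c1ccncc1)=[O:4]`

`C[C:6]1=[CH:8][C@@H:3](C2CC2)[O:4]1>>C[C:6](/[CH:8]=[CH:3]/C1CC1)=[O:4]`

One class holds both reactions shown: taken from left to right as drawn, either one is a four-electron ring opening of a 2H-oxete.

Both reactions start from the same kind of four-membered ring, which bears a methyl group, and both end in an open-chain ketone. On the left-hand side of the 4-pyridyl member and of the cyclopropyl member, O4 links C3 to C6, a double bond joins C6 and C8, and a single bond joins C8 and C3. The methyl group stands on C6. On the right-hand side of each, O4 is the carbonyl oxygen on C6, and C8 and C3 are the alkene carbons, with C6 and the varied group trans across their double bond. Between the two sides, O4-C3 breaks and the ring is lost. O4-C6 rises to a double bond, C8-C3 rises to a double bond, and C6-C8 drops to a single bond. The one group changed from member to member stands on C3: a 4-pyridyl ring in the 4-pyridyl member, a cyclopropyl ring in the cyclopropyl member. On the left-hand side C3 is the ring carbon bonded to O4 and C8; on the right-hand side it is the alkene carbon at the end of the chain, bonded to C8. On each side the group stands directly on an atom whose bonds change.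

The four numbers rest on the structures optimised in the gas phase; neither the kind of energy nor the level changes: each number is an electronic reaction energy at B3LYP-D3(BJ)/def2-SVP; lower means more negative or less positive, and a lower member is named only where the two differ by more than 1.0 kcal/mol; for both members the reaction energy is taken between the reactant and the product, each at its lowest located minimum, right-hand side less left-hand side. In the gas phase, -30.8 kcal/mol is computed as the reaction energy of the 4-pyridyl member, -29.6 kcal/mol as that of the cyclopropyl member: the 4-pyridyl member is lower in reaction energy by 1.2 kcal/mol. The reaction energies in a conductor-like polarizable continuum model of acetonitrile are -32.6 kcal/mol (the 4-pyridyl member) and -31.4 kcal/mol (the cyclopropyl member): a difference of 1.2 kcal/mol, and the 4-pyridyl member lies lower. The difference, the cyclopropyl member's reaction energy less the 4-pyridyl member's, is what a formal exchange would cost or give: the cyclopropyl member's reaction forwards together with the 4-pyridyl member's backwards. The shifts from the gas phase to the conductor-like model of acetonitrile are -1.8 kcal/mol (the 4-pyridyl member) and -1.8 kcal/mol (the cyclopropyl member); the difference is +1.2 kcal/mol both times: unchanged to the tenth. From 264 reactions of this class 368 pairs were formed and counted: a reaction energy shifts by 1.0 kcal/mol in the median, a difference by 0.6 kcal/mol (sizes only); eight in ten differences change by 1.1 kcal/mol at most; for the 303 pairs that can be ranked in the gas phase, the ranking in the conductor-like model of acetonitrile is the same in 289, reversed in none and too close to call in 14; this pair is part of that count. For one more pair from the class, the difference in the gas phase is kept as the estimate in the conductor-like model of acetonitrile, with 1.1 kcal/mol either way covering eight cases out of ten; the lower member stays the lower in 289 of 303 pairs that can be ranked; single reaction energies are shifted more, but less than twice as much: 1.0 kcal/mol against 0.6 kcal/mol in the median; agreement between the two settings is counted; the accuracy of the continuum model is a separate matter. In this pair the difference is the same to the tenth at both settings, within the rule's 1.1 kcal/mol; in the gas phase as in the conductor-like model of acetonitrile, the lower reaction energy belongs to the 4-pyridyl member.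

How often such an estimate holds was counted on some computed cases of the class; for further cases it may hold less often.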